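Question: what do the drawings of the two reactions below show, bond by bond, and what does the calculation find for each on the way from the reactant to its saddle point?

The first reaction is `O[C:13](=[C:4]=[O:10])[CH:5](O)O>>O[C:13]([CH:4]=[O:10])=[C:5](O)O`, and the second reaction is `C/[CH:11]=[C:9](/O)[CH:7]=[C:3](N)N>>C[CH:11]1[C:3](N)(N)[CH:7]=[C:9]1O`.

The first reaction starts from one open-chain molecule, `O[C:13](=[C:4]=[O:10])[CH:5](O)O`, a ketene. Its chain has three carbon atoms. C4 is the ketene carbon: it is doubly bonded to the oxygen O10 on one side and to C13 on the other, and it bears nothing else. C13 carries one hydroxyl group and is singly bonded to C5. C5 carries two hydroxyl groups and the hydrogen H5. The molecule has four bonds to hydrogen: three in the hydroxyl groups and one on carbon, at C5. In the reaction C5-H5 breaks and C4-H5 forms: the hydrogen leaves one end of the three-carbon chain and arrives at the other. The carbon-carbon double bond moves along the chain in the opposite sense: C13-C4 drops to a single bond, and C5-C13 rises to a double bond. O10 is drawn doubly bonded to C4 on both sides of the arrow. The product, `O[C:13]([CH:4]=[O:10])=[C:5](O)O`, is an aldehyde: C4 now bears the former H5 next to its carbonyl oxygen, and the alkene between C13 and C5 carries all three hydroxyl groups, one on C13 and two on C5. What is new at the end is the aldehyde hydrogen and the alkene; what is gone is the ketene unit and the carbon-hydrogen bond at C5. At the saddle point four of the five named atoms, C4, C13, C5 and H5, form a ring, and O10 stands outside it.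

All barriers here stand at ωB97M-V/def2-TZVP on geometries from B3LYP-D3(BJ)/def2-SVP in the gas phase; each barrier is counted from the minimum at the reactant end of the path. Temperature 298.15 K; zero-point and thermal terms from a frequency calculation at B3LYP-D3(BJ)/def2-SVP. The first reaction's barrier in kcal/mol: electronic energy 45.4; with zero-point energy 42.0; enthalpy 41.7; free energy (harmonic, 1 atm) 42.5; free energy (low modes after Grimme, 1 M) 42.3.

The second reaction also starts from one open-chain molecule, `C/[CH:11]=[C:9](/O)[CH:7]=[C:3](N)N`, a diene with four labelled carbon atoms. C11 bears a methyl group and one hydrogen and is doubly bonded to C9. C9 bears a hydroxyl group and is singly bonded to C7. C7 bears one hydrogen and is doubly bonded to C3, the end of the chain, which carries two amino groups. Ten bonds to hydrogen belong to this molecule: three in the methyl group, one on C11, one in the hydroxyl group, one on C7 and four in the two amino groups. Each of them is still there in the product. In the reaction the two ends of the diene join: C3-C11 forms. The two double bonds give way: C9-C11 drops to a single bond, C3-C7 drops to a single bond, and C9-C7 between them rises to a double bond. The product, `C[CH:11]1[C:3](N)(N)[CH:7]=[C:9]1O`, is a cyclobutene. Its ring has four carbon atoms. In it C3 is a saturated carbon with both amino groups, C11 is a saturated carbon with the methyl group and a hydrogen, and the hydroxyl group stands on the ring's double bond at C9. What is new at the end is one carbon-carbon single bond and the ring that it closes; what is gone is one of the two double bonds. At the saddle point the reacting atoms C3, C7, C9 and C11 form a ring of four atoms.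

From electronic energy to free energy, the second reaction's barrier in kcal/mol reads 46.4 (electronic energy), 44.9 (zero-point energy added), 44.7 (enthalpy), 45.4 (free energy, harmonic, 1 atm), 45.3 (free energy, low modes after Grimme, 1 M). From 1 atm to 1 M neither free-energy barrier moves: in each reaction one species becomes one saddle point. Apart from the standard state, the last step moves the first reaction's barrier by about -0.2 and the second's by about 0.0 kcal/mol: the low modes' treatment after Grimme.

Read side by side, one or more of the bonds that form or break in the first reaction end at a hydrogen atom, in the second reaction none does; both start from one molecule and end as one. The drawings show other likenesses. Each reaction is an isomerisation: every atom of the reactant is found again in the product. In each, four atoms make up the ring at the saddle point, and in each a double bond is moved to a neighbouring place in the carbon chain. The drawings show differences too. In the first reaction one corner of the saddle point's ring is a hydrogen atom, and both reactant and product are open chains; in the second reaction all four corners are carbon atoms, and the ring remains in the product. The first reaction's molecule bears oxygen alone next to carbon and hydrogen, in three hydroxyl groups and a carbonyl group; the second reaction's bears one hydroxyl group, two amino groups and a methyl group. The count of double bonds is two on both sides of the first reaction; in the second reaction it goes from two to one.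

For the hydrogen shift and the ring closure side by side, in electronic energy the two barriers lie within 1.0 kcal/mol of each other; in free energy (low modes after Grimme, 1 M) the second reaction's is the higher by 3.0 kcal/mol. Between the ketene's shift and the diene's closure, adding zero-point energy moves the first reaction's barrier by -3.4 and the second reaction's by -1.5 kcal/mol: the first reaction's step is the lower by 1.9 kcal/mol. After the count of bonds to hydrogen in the two reactants, above 2,500 cm-1 the first reaction has four modes in the reactant and three at the saddle point, the second ten and ten; in both the first count equals the number of bonds to hydrogen atoms. C5-H5 is the bond to hydrogen that breaks, and of the two zero-point steps the modes above 2,500 cm-1 give -4.4 in the first reaction and -0.3 kcal/mol in the second, 4.1 kcal/mol apart, the lower in the first reaction; all other modes together give +1.0 in the first and -1.2 kcal/mol in the second. With a hydrogen on the move in one reaction and carbon atoms alone joining in the other, as in 79 of 100 pairs of this kind, the reaction with a hydrogen among the atoms whose bonds form or break has the lower zero-point step. The modes above 2,500 cm-1 are the stretches of the bonds to hydrogen; in the first reaction the hydrogen whose bond breaks has no such stretch at the saddle point, and that stretch's zero-point energy comes off the barrier. The move of H5 from C5 to C4 is a passage of hydrogen from carbon to carbon, and among the 830 reactions from one molecule, where a hydrogen goes from carbon to carbon, the zero-point step has a median of -3.7 and its first and last tenth at -5.2 and -2.7 kcal/mol: the first reaction's, -3.4 kcal/mol, lies between these two tenths. For the closure of the diene to the four-membered ring, the second reaction's zero-point step, -1.5 kcal/mol, lies between the first and the last tenth of the 2,894 reactions from one molecule with no hydrogen among the atoms whose bonds form or break, whose changing bonds close a ring of four: median -1.9, first and last tenth -3.3 and -0.8 kcal/mol.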